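The bonds to be made and broken stand in the labelled reaction `C[C:1]#[N+:2][S-:7].CN(C)C(=O)[C:4]#[N:6]>>CN(C)C(=O)[c:4]1[s:7][n:2][c:1](C)[n:6]1`. The step drawn here, read from left to right, is a 1,3-dipolar cycloaddition of a nitrile sulfide to a nitrile. On the left stands the nitrile sulfide, a chain of the three atoms C1, N2 and S7, with a triple bond C1-N2, a formal positive charge on N2 and a formal negative charge on S7. C1 carries a methyl group, and S7 carries no further substituent. Its partner is a nitrile in which C4 and N6 share a triple bond; C4 carries the carbonyl carbon of a dimethylamide group, and N6 is the terminal atom of the cyano group. On the right stands one molecule with no formal charges, a five-membered ring of the atoms S7, N2, C1, N6 and C4, which holds one sulfur, two nitrogens and two carbons. Two bonds are new: C1-N6 joins the nitrile sulfide's carbon to the nitrile nitrogen, and S7-C4 joins its sulfur to the nitrile carbon. No bond is gone. The triple bonds C1-N2 and N6-C4 of the two reactants are drawn as ring bonds of the product. All energies are electronic energies in the gas phase; a reaction energy is the difference between the separate, relaxed molecules of the two sides; the geometries come from B3LYP-D3(BJ)/def2-SVP and stay the same at both levels. At B3LYP-D3(BJ)/def2-SVP this step's reaction energy is -55.6 kcal/mol; at B3LYP-D3(BJ)/def2-TZVP it is -51.9 kcal/mol; that is a shift of +3.7 kcal/mol. Among the 61 steps counted for this class, the same change of level shifts the reaction energy by +3.3 kcal/mol in the median, by +2.6 kcal/mol to +4.0 kcal/mol in eight of ten; this step, one of those counted, lies inside that span. With a further step of this class in hand, the estimate of the reaction energy at B3LYP-D3(BJ)/def2-TZVP is the value at B3LYP-D3(BJ)/def2-SVP plus 3.3 kcal/mol, allowing 0.7 kcal/mol, as far as that span reaches from the median; the margin is on the shift between the two levels alone, not on how accurate either level is. Applied to this step, the rule turns -55.6 kcal/mol into -52.3 kcal/mol (plus 3.3 kcal/mol); the calculation at B3LYP-D3(BJ)/def2-TZVP has -51.9 kcal/mol, 0.4 kcal/mol away, inside the margin.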